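Groups first, as drawn in `CC(C)[C:5](C)=[C:2]=O.CC[CH:6]=[O:9]>>CC[C@H:6]1[C@:5](C)(C(C)C)[C:2](=O)[O:9]1`: C5 carries a methyl group and an isopropyl group, and C6 carries an ethyl group and a hydrogen. The step drawn here, read from left to right, is a [2+2] cycloaddition of a ketene with a carbonyl compound to a beta-lactone.

The left-hand partner, `C[C:5](=[C:2]=O)C(C)C`, is the ketene: a chain of three atoms, C5, C2 and an unlabelled oxygen, joined by two double bonds. C2 has just two neighbours, C5 and that oxygen, and bears no hydrogen. C5 bears no hydrogen either; its remaining two bonds go to the methyl and isopropyl groups. The right-hand partner, `CC[CH:6]=[O:9]`, is propanal, with C6 as the aldehyde carbon, double-bonded to O9. O9 has no other neighbour.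

Reading the labels across the arrow, two bonds form, each joining an atom of the ketene to an atom of propanal. C5-C6 is the new carbon-carbon bond, and C2-O9 is the new carbon-oxygen bond. C5-C2 drops to a single bond. C6-O9 drops to a single bond. The double bond between C2 and the unlabelled oxygen is drawn on both sides of the arrow. Every atom of both partners reappears on the right, and no hydrogen changes place.

The product `CC[C@@H:6]1[O:9][C:2](=O)[C@@:5]1(C)C(C)C` holds a four-membered ring with one oxygen in it and a carbonyl group on the ring. C5 now bears methyl, isopropyl, C2 and C6, and C6 bears ethyl, hydrogen, C5 and O9, with a configuration drawn at each of these two carbons. C2 bears C5, O9 and its carbonyl oxygen.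

On geometries from B3LYP-D3(BJ)/def2-SVP throughout: electronic energies in the gas phase, with barriers from the separated molecules. At B3LYP/def2-SVP this step's barrier is 29.6 kcal/mol, at B3LYP-D3(BJ)/def2-SVP 21.7 kcal/mol: a move by -7.9 kcal/mol. In its class, 357 steps computed alike, the same change comes to -5.8 kcal/mol in the median and to between -7.6 kcal/mol and -4.4 kcal/mol in eight of ten: this step lies under the lower end of that span. For a next step of this class computed alike: add the class's median to the barrier at B3LYP/def2-SVP and allow for 1.8 kcal/mol: so near the sum came to the barrier at B3LYP-D3(BJ)/def2-SVP in eight of ten or more of these steps. This step's own sum, 23.8 kcal/mol, misses its barrier at B3LYP-D3(BJ)/def2-SVP by 2.1 kcal/mol: more than the allowance.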